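Take the structures as drawn, with their labels: `CCC[CH2:3][OH:8].FC[CH:4]=[O:1]>>CCC[CH:3]=[O:8].FC[CH2:4][OH:1]`. As drawn, from left to right, this step is an uncatalysed transfer of two hydrogens from an alcohol to a carbonyl group. What sits on the reacting atoms? In the alcohol `CCC[CH2:3][OH:8]`, C3 carries O8, H3 and a propyl chain, and O8 bears H8. In `[O:1]=[CH:4]CF`, fluoroacetaldehyde, C4 is double-bonded to O1 and carries a hydrogen and a fluoromethyl group. Which bonds change? H3 passes from C3 to C4: H3-C3 breaks and H3-C4 forms. H8 passes from O8 to O1: O8-H8 breaks and H8-O1 forms. C3-O8 rises to a double bond. C4-O1 drops to a single bond. And what do you have at the end? Butanal, `CCCC=O`, and the fluorinated alcohol `OCCF`. The level is B3LYP-D3(BJ)/def2-SVP throughout, and the kind of energy is electronic; every barrier is taken from the separated molecules; nothing was optimised in a solvent model: the gas-phase geometries are kept, and the energy in such a model is computed on them as they are. This step has a barrier of 19.0 kcal/mol in a conductor-like polarizable continuum model of acetonitrile and one of 18.0 kcal/mol in the SMD (solvation model based on density) continuum model of acetonitrile: the change of model shifts the barrier by -1.0 kcal/mol. Looking at all 249 counted steps of this class, eight of ten shifts lie from -1.0 kcal/mol to -0.5 kcal/mol, around a median of -0.8 kcal/mol; this step is one of the counted; it lies at the lower edge of that span. Where a further step of this class comes in, take 0.8 kcal/mol off its barrier in the conductor-like model of acetonitrile to estimate the one in the SMD model of acetonitrile; the margin that goes with the estimate is 0.3 kcal/mol, the span's greatest distance from the median; what the margin covers is the shift's spread among the counted steps, not a model's error. On the present step 19.0 kcal/mol less 0.8 kcal/mol comes out at 18.2 kcal/mol; computed in the SMD model of acetonitrile, the barrier is 18.0 kcal/mol, so that 0.2 kcal/mol lies between the two, inside the margin; with nothing taken off the gap would be 1.0 kcal/mol. On the same geometries the more reliable ωB97M-V/def2-TZVP puts this step's gas-phase barrier 9.0 kcal/mol higher than B3LYP-D3(BJ)/def2-SVP does.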